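How high is the barrier for `CCO/[C:8](=[CH:6]\CCC[CH:2]=[CH2:5])[CH:3]=[CH2:4]>>CCO[C:8]1=[CH:3][CH2:4][CH2:5][C@H:2]2CCC[C@@H:6]21`, and how far along the path does its transition state sit?

On first seeing the structures, the forecaster thought that the ethoxy group on C8 would make the diene electron-rich. As drawn, from left to right, this step is an intramolecular Diels-Alder reaction. Let us read the drawing slowly and follow the atoms round. The diene runs C4, C3, C8, C6, and the ethoxy group hangs on C8. The alkene is the terminal one made of C2 and C5, and a chain of three methylene groups ties C2 to C6. C4 and C5 are both terminal methylene carbons, so C4-C5 joins two chain ends. C6-C2 joins the two carbons that carry the tether. Two bonds form, C6-C2 and C4-C5. C6-C8 drops to a single bond, C3-C4 drops to a single bond and C2-C5 drops to a single bond, while C8-C3 rises to a double bond. The ethoxy group therefore stands on a carbon of the new double bond in the product. The product carries a six-membered ring fused to a five-membered ring. The transition state you are asking about is trans: the two rings meet at a reacting carbon-carbon bond, and the two atoms on its carbons that lie in neither ring are on opposite sides of that bond.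

Now back to the forecaster, who had only this drawing to go on. The forecaster reasoned that the plain terminal alkene would offer no strong donor-acceptor pairing to pull the barrier down. It reasoned that the ethoxy group would push electron density toward C6, so C6-C2 should be the more advanced bond. The forecaster argued that the tether would hold C6 close to C2 and would make that bond the shorter one. C4-C5 should lag and should stay noticeably longer. The forecaster judged that being intramolecular would keep the entropic cost modest. It expected the trans fold of the tether to be a little more demanding than the cis one, and the unactivated alkene should keep the enthalpic barrier fairly high. The forecaster pictured a transition state central between reactant and product.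

Now we open the calculation, and we take your questions in the order you asked them, the height coming first. An energy needs its convention before it can be read. Here the level is ωB97M-V/def2-TZVP//B3LYP-D3(BJ)/def2-SVP in the gas phase, the energies are given in free energy (low modes after Grimme, 1 M) and a barrier is counted from the reactant at its lowest located minimum, unless something else is named. For the climb, the calculation arrives at a barrier that comes to 32.3 kcal/mol above the reactant at its lowest located minimum, in free energy (low modes after Grimme, 1 M) at ωB97M-V/def2-TZVP//B3LYP-D3(BJ)/def2-SVP in the gas phase. The blind forecast of 28.0 kcal/mol for the barrier in free energy (low modes after Grimme, 1 M) above the reactant at its lowest located minimum at ωB97M-V/def2-TZVP//B3LYP-D3(BJ)/def2-SVP in the gas phase came out 4.3 kcal/mol too low. The step as a whole carries a reaction energy of -32.9 kcal/mol between the reactant and the product, each at its lowest located minimum, in free energy (low modes after Grimme, 1 M) at ωB97M-V/def2-TZVP//B3LYP-D3(BJ)/def2-SVP in the gas phase.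

Turn now to the geometry of the saddle point and take C6-C2. The optimised structure has C6-C2 at 2.23 Å at the transition state. The forecast of 2.12 Å for C6-C2 came out 0.11 Å too short, which counts as a hit. Then comes the bond between the two chain ends. The same structure has C4-C5 at 2.29 Å. The forecast of 2.35 Å for C4-C5 came out 0.06 Å too long, which counts as a hit. For scale, the path closes with C6-C2 at 1.53 Å at the product end of the path and C4-C5 at 1.54 Å. The motion across the saddle point is worth a look as well. This structure has a single imaginary frequency of 495i cm-1. Of the stretching of the two forming bonds in the imaginary mode, C6-C2 makes up 43%.

That leaves the second part of your question, and for it we need one more convention. In what comes next, the charges are IAO charges and the bond orders are of Wiberg's kind, in the IAO basis, at B3LYP-D3(BJ)/def2-SVP. Start with the two bonds being made, then look at the bonds around them. The new bonds carry a bond order of 0.34 for C6-C2 at the transition state and a bond order of 0.36 for C4-C5. Along the diene chain stand a bond order of 1.30 for C8-C3, a bond order of 1.41 for C6-C8 and a bond order of 1.53 for C3-C4. The alkene carbons share a bond order of 1.53 for C2-C5. Now follow the whole path rather than one point on it. Along the path the bonds change in one stage, and along the path C4-C5 and C6-C2 change together. The calculation also returns a synchronicity of 0.99 at the transition state. At the transition state, C4-C5 and C6-C2 are about equally far along, and on average the two forming bonds stand at 35% of their change in bond order at the transition state. The blind forecast that the transition state would be central does not hold: the saddle point is early.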